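Here are the bonds that have to be made and broken, and I want you to read them straight off the drawing `C[C:3](C)([CH2:4]C1OCCO1)[N+:2](=[O:1])[O-:9]>>C[C:3](C)=[CH:4]C1OCCO1.[N:2](=[O:1])[OH:9]`: H4-O9 forms, H4-C4 breaks and C3-N2 breaks.

As drawn, from left to right, this step is a five-centre loss of nitrous acid from a nitroalkane.

Now look at the reactant with me. C3 carries two methyl groups and N2. N2 carries O1 and O9, with a positive formal charge on N2 and a negative one on O9. C4 is the methylene carbon next to C3, and it holds H4. The ring on the chain has five atoms, two of them oxygen, and none of its bonds changes. Follow H4: it starts on C4 and ends on O9. Between the two carbons, C4-C3 rises to a double bond.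

So what do you want to know? How high is the saddle point between these two ends? And when somebody quotes "the barrier", which number do they mean? Does it move with the kind of energy? Does it move with the level of theory?

Let us fix our ground. The setting, unless another is named: electronic energy, ωB97M-V/def2-TZVP//B3LYP-D3(BJ)/def2-SVP, the gas phase, with a barrier measured from the reactant at its lowest located minimum. On that ground, the calculation assigns this step a barrier of 46.3 kcal/mol in electronic energy above the reactant at its lowest located minimum at ωB97M-V/def2-TZVP//B3LYP-D3(BJ)/def2-SVP in the gas phase.

That is the bare electronic energy, so let us walk away from it one kind at a time. Bring in the zero-point energy, and you have a barrier of 40.7 kcal/mol in electronic energy with zero-point energy above the reactant at its lowest located minimum at ωB97M-V/def2-TZVP//B3LYP-D3(BJ)/def2-SVP in the gas phase. Next in line comes a barrier of 41.2 kcal/mol in enthalpy above the reactant at its lowest located minimum at ωB97M-V/def2-TZVP//B3LYP-D3(BJ)/def2-SVP in the gas phase. Move on to free energy, and the harmonic treatment brings a barrier of 39.8 kcal/mol in free energy (harmonic, 1 atm) above the reactant at its lowest located minimum at ωB97M-V/def2-TZVP//B3LYP-D3(BJ)/def2-SVP in the gas phase. What about the low modes? Their treatment after Grimme brings a barrier of 39.9 kcal/mol in free energy (low modes after Grimme, 1 atm) above the reactant at its lowest located minimum at ωB97M-V/def2-TZVP//B3LYP-D3(BJ)/def2-SVP in the gas phase.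

One term remains. The standard state of a free energy is the fixed concentration or pressure to which every species in it is referred. Take the molar standard state with the harmonic treatment, and you arrive at a barrier of 39.8 kcal/mol in free energy (harmonic, 1 M) above the reactant at its lowest located minimum at ωB97M-V/def2-TZVP//B3LYP-D3(BJ)/def2-SVP in the gas phase. Combine it with the low modes after Grimme, and you arrive at a barrier of 39.9 kcal/mol in free energy (low modes after Grimme, 1 M) above the reactant at its lowest located minimum at ωB97M-V/def2-TZVP//B3LYP-D3(BJ)/def2-SVP in the gas phase.

Now hold the structures still and change the method instead. What does each level give? Level after level on the same structures (the saddle point and the minima on both sides, from B3LYP-D3(BJ)/def2-SVP), the barrier in electronic energy above the reactant at its lowest located minimum in the gas phase reads 43.0 kcal/mol at B3LYP-D3(BJ)/def2-SVP, 48.2 kcal/mol at M06-2X/6-311+G(d,p), 51.9 kcal/mol at M06-2X/6-31G(d), 48.2 kcal/mol at ωB97X-D/def2-SVP and 46.3 kcal/mol at ωB97M-V/def2-TZVP.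

Now set each one against the level of the geometry. For the first pairing, from B3LYP-D3(BJ)/def2-SVP to M06-2X/6-311+G(d,p)//B3LYP-D3(BJ)/def2-SVP the barrier, counted from the reactant at its lowest located minimum, rises by 5.2 kcal/mol; both barriers are in electronic energy in the gas phase. For the second, from B3LYP-D3(BJ)/def2-SVP to M06-2X/6-31G(d)//B3LYP-D3(BJ)/def2-SVP the barrier, counted from the reactant at its lowest located minimum, rises by 8.9 kcal/mol; both barriers are in electronic energy in the gas phase. For the third, from B3LYP-D3(BJ)/def2-SVP to ωB97X-D/def2-SVP//B3LYP-D3(BJ)/def2-SVP the barrier, counted from the reactant at its lowest located minimum, rises by 5.2 kcal/mol; both barriers are in electronic energy in the gas phase.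

Where does the step lead?

The path shows a 16.0 kcal/mol reaction energy in electronic energy between the minima at the two ends of the path at B3LYP-D3(BJ)/def2-SVP in the gas phase.

The step carries a 14.1 kcal/mol reaction energy in electronic energy between the minima at the two ends of the path at ωB97M-V/def2-TZVP//B3LYP-D3(BJ)/def2-SVP in the gas phase.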